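The same two molecules, `CS/[CH:9]=[CH:5]/[CH:8]=[CH2:4]` and `C=CC(=O)[CH:7]=[CH2:6]`, stand at the start of all four paths. On the sulfur-bearing molecule, C9 carries the methylthio group and C4 is the methylene end of the diene. On its partner, C7 is joined to the carbonyl carbon and C6 is the methylene end of the vinyl group that reacts. The paths part in two ways. On the ortho paths, C4-C6 and C9-C7 are the new bonds, as in the exo ortho reaction `CS/[CH:9]=[CH:5]/[CH:8]=[CH2:4].C=CC(=O)[CH:7]=[CH2:6]>>C=CC(=O)[C@@H:7]1[C@@H:9](SC)[CH:5]=[CH:8][CH2:4][CH2:6]1`, and the ring carbon bearing sulfur sits next to the ring carbon bearing the carbonyl group. On the meta paths, C4-C7 and C9-C6 are the new bonds, as in the endo meta reaction `CS/[CH:9]=[CH:5]/[CH:8]=[CH2:4].C=CC(=O)[CH:7]=[CH2:6]>>C=CC(=O)[C@H:7]1[CH2:4][CH:8]=[CH:5][C@@H:9](SC)[CH2:6]1`, and C6 stands between those two ring carbons.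

Each pair of bonds then goes by two names, endo and exo. The drawn products differ in relative configuration, as `C=CC(=O)[C@H:7]1[CH2:6][CH2:4][CH:8]=[CH:5][C@@H:9]1SC` (exo ortho) and `C=CC(=O)[C@H:7]1[CH2:6][CH2:4][CH:8]=[CH:5][C@H:9]1SC` (endo ortho) show. On every path, C8-C5 rises to a double bond, while C4-C8, C5-C9 and C6-C7 drop to single bonds. The reacting atoms form a ring of six atoms at each transition state, with the carbonyl group s-cis to the reacting C6-C7 double bond throughout. What remains open? How far has each new bond come at its transition state, and which of the four paths has the lowest barrier?

Take the ortho pair. By bond order is meant the Wiberg bond order in the IAO basis, at B3LYP-D3(BJ)/def2-SVP. One optimised structure has 2.00 Å for C4-C6 and 2.75 Å for C9-C7 at the transition state of the exo ortho path. C4-C6 stands at 49% of its change in bond order, and C9-C7 stands at 16% of its change in bond order. The other ortho structure has 2.00 Å for C4-C6 and 2.78 Å for C9-C7 at the transition state of the endo ortho path. C4-C6 stands at 49% of its change in bond order, and C9-C7 stands at 14% of its change in bond order.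

Now the meta pair, with its other set of new bonds. One computed structure has 2.39 Å for C4-C7 and 2.08 Å for C9-C6 at the transition state of the exo meta path. C4-C7 stands at 30% of its change in bond order, and C9-C6 stands at 45% of its change in bond order. The remaining structure has 2.35 Å for C4-C7 and 2.11 Å for C9-C6 at the transition state of the endo meta path. C4-C7 stands at 30% of its change in bond order, and C9-C6 stands at 45% of its change in bond order.

How high, then, does each of the four structures stand? The level is ωB97M-V/def2-TZVP//B3LYP-D3(BJ)/def2-SVP in the gas phase and the energies are given in electronic energy, unless something else is named; a barrier is counted from the separated molecules. The calculation arranges them like this: in rising order of the barrier in electronic energy above the separated molecules at ωB97M-V/def2-TZVP//B3LYP-D3(BJ)/def2-SVP in the gas phase: the endo ortho path, 10.8 kcal/mol; the exo ortho path, 12.7 kcal/mol; the endo meta path, 14.8 kcal/mol, and the exo meta path, 15.3 kcal/mol, about the same.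

What of the two ortho names, side by side? The endo ortho path is favoured over the exo ortho path, of the paths computed, and the barrier in electronic energy above the separated molecules at ωB97M-V/def2-TZVP//B3LYP-D3(BJ)/def2-SVP in the gas phase of the endo ortho path lies 1.9 kcal/mol below that of the exo ortho path. Turning to the meta pair, the barrier in electronic energy above the separated molecules at ωB97M-V/def2-TZVP//B3LYP-D3(BJ)/def2-SVP in the gas phase of the endo meta path lies 4.0 kcal/mol above that of the endo ortho path, and the barrier in electronic energy above the separated molecules at ωB97M-V/def2-TZVP//B3LYP-D3(BJ)/def2-SVP in the gas phase of the exo meta path lies 4.5 kcal/mol above that of the endo ortho path.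

Which new bond has come further within each structure? In the ortho pair, C9-C7 at the transition state of the exo ortho path, 2.75 Å, is longer than C4-C6, 2.00 Å, and C4-C6 at the transition state of the endo ortho path, 2.00 Å, is shorter than C9-C7, 2.78 Å. C4-C6 is further along than C9-C7 at the transition state of the exo ortho path, and C4-C6 is further along than C9-C7 at the transition state of the endo ortho path. In the meta pair, C4-C7 at the transition state of the exo meta path, 2.39 Å, is longer than C9-C6, 2.08 Å, and C4-C7 at the transition state of the endo meta path, 2.35 Å, is longer than C9-C6, 2.11 Å. At the transition state of the exo meta path, C4-C7 is less advanced than C9-C6.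

Where on the way to the products do these structures stand? The transition state is early in all four paths. And how do the two sides of the reaction compare across the four products? In rising order of the reaction energy in electronic energy between the separate, relaxed molecules of the two sides at ωB97M-V/def2-TZVP//B3LYP-D3(BJ)/def2-SVP in the gas phase: the endo meta path, -45.9 kcal/mol, and the exo ortho path, -45.8 kcal/mol, and the exo meta path, -45.5 kcal/mol, and the endo ortho path, -45.2 kcal/mol, about the same.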